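`O=[C:8]1[CH:6]=[C:4](c2ccccc2)[C@H:9]1C1OCCO1>>O=[C:8]=[CH:6]/[C:4](c1ccccc1)=[CH:9]/C1OCCO1`

`O=[C:8]1[CH:6]=[C:4](c2ccccc2)[C@H:9]1C1CC1>>O=[C:8]=[CH:6]/[C:4](c1ccccc1)=[CH:9]/C1CC1`

The two reactions drawn here belong to one class: read from left to right, each is an electrocyclic ring opening of a cyclobutenone to a vinylketene.

The single change between the two structures is the group on C9. The 1,3-dioxolan-2-yl member carries a 1,3-dioxolan-2-yl group at that carbon, a five-membered ring with two oxygen atoms, bound through the ring carbon that lies between them. The cyclopropyl member carries a cyclopropyl group, a three-membered ring of carbon atoms, bound through one of its carbons. Each reactant is built on a four-membered carbon ring with a ketone carbonyl group and one ring double bond. Around that ring the atoms run C8, C6, C4, C9 and back to C8: C8 bears the carbonyl oxygen, C6 bears one hydrogen and is double-bonded to C4, C4 bears a phenyl group, and C9 bears one hydrogen and the varied group. One bond breaks in both members, C8-C9, and no new bond forms. C8-C6 rises to a double bond, C4-C9 rises to a double bond, and C6-C4 drops to a single bond. The varied group stands directly on C9, one of the two atoms of the breaking bond, and its own ring takes part in none of these changes. Each product is an open chain, with a ketene unit at C8 and C6 on one end and the varied group on C9 at the other end.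

Two barriers that lie 1.0 kcal/mol or less apart count as too close to call; for either member a barrier is the height above the reactant at its lowest located minimum; both kinds of energy are computed on one set of geometries, optimised at B3LYP-D3(BJ)/def2-SVP, with the harmonic frequencies from there; the level and the medium stay the same throughout: B3LYP-D3(BJ)/def2-SVP, in the gas phase; to get the zero-point-corrected energy, the harmonic vibrations' zero-point energy is added to the electronic energy.

In electronic energy the calculation gives 26.6 kcal/mol for the 1,3-dioxolan-2-yl member and 23.7 kcal/mol for the cyclopropyl member: the two lie 2.9 kcal/mol apart, and the cyclopropyl member has the lower barrier.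

In the zero-point-corrected energy, the 1,3-dioxolan-2-yl member has a barrier of 24.8 kcal/mol and the cyclopropyl member one of 21.9 kcal/mol; the cyclopropyl member's is the lower by 2.9 kcal/mol.

With the change of the kind of energy the 1,3-dioxolan-2-yl member's barrier moves by -1.8 kcal/mol and the cyclopropyl member's by -1.8 kcal/mol; the gap, the cyclopropyl member's barrier less the 1,3-dioxolan-2-yl member's, stays at -2.9 kcal/mol: unchanged to the tenth.

Taking the counted pairs of the class together, 350 pairs of 307 reactions, 1.7 kcal/mol is the median size of a barrier's move and 0.1 kcal/mol that of a gap's; eight of ten gaps move by 0.2 kcal/mol or less; among the 237 pairs with a called gap in electronic energy the order is the same in the zero-point-corrected energy for 230, the other way round for none and too close to call for 7; the count takes in this pair too.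

With a further pair of the class in view, the gap in electronic energy stands for the gap in the zero-point-corrected energy, give or take 0.2 kcal/mol in eight cases of ten; the barriers themselves move at least twice as far: 1.7 kcal/mol in the median against 0.1 kcal/mol; these numbers are on the change of the kind of energy alone, not on how true the harmonic treatment is.

The gap of this pair moves by 0.0 kcal/mol, which lies within the 0.2 kcal/mol that covers eight cases of ten; the pair's order holds: the cyclopropyl member has the lower barrier in electronic energy and in the zero-point-corrected energy.

How often such an estimate holds was counted on some computed cases of the class; for further cases it may hold less often.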